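How far is the barrier of the step `CC(=O)[CH:7]=[N+:5]=[N-:3].COC[C:8](C)=[S:1]>>COC[C@@:8]1(C)[N:3]=[N:5][C@H:7](C(C)=O)[S:1]1` corrected between two kinds of energy, and what margin does a further step of its class need? The ring in which the bonds change, at the saddle point, holds five atoms, running C7, N5, N3, C8, S1 and back to C7. As drawn, from left to right, this step is a 1,3-dipolar cycloaddition of a diazo compound to a thiocarbonyl group. In the diazo compound, C7 carries one hydrogen and an acetyl group, a double bond joins C7 to N5, and a second double bond joins N5 to the end atom N3. N5 bears the formal positive charge and N3 the formal negative charge. In the thioketone, a double bond joins C8 to S1, and C8 also carries a methyl group and a methoxymethyl group. Two bonds form: C7-S1 forms between the diazo carbon and sulfur, and N3-C8 forms between the end nitrogen and the thiocarbonyl carbon. C7-N5 drops to a single bond, and S1-C8 drops to a single bond. The product is an uncharged ring of five atoms; C7 now bears its hydrogen, the acetyl group, N5 and S1, and C8 bears the methyl group, the methoxymethyl group, N3 and S1, each a stereocentre as drawn. Measured from the separated molecules, the two barriers share one level, B3LYP-D3(BJ)/def2-SVP, which also gave geometries and harmonic frequencies; each gas counts as ideal, 1 atm, 298.15 K; in this class two molecules meet at the saddle point. Three terms lead from the electronic barrier to the free energy of activation: zero-point energy, thermal enthalpy, and minus the temperature times the entropy, each as a change. In electronic energy the barrier is 4.7 kcal/mol, in free energy 19.5 kcal/mol: this step's correction comes to +14.8 kcal/mol. +14.0 kcal/mol is the entropy term by itself: where two molecules moved and turned freely, one unit does so at the saddle point, and the rest has become vibration. 44 steps of the class are counted: their median correction is +14.4 kcal/mol, and four of five run from +13.7 kcal/mol to +14.9 kcal/mol; this step's correction lies inside that range. For a further step of the class: its electronic barrier plus 14.4 kcal/mol, margin 0.7 kcal/mol: enough in at least four of five counted steps. Applied here the rule yields 19.1 kcal/mol, the calculation 19.5 kcal/mol; that leaves 0.4 kcal/mol, which is inside the margin.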